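At the reactant end of the path, before any bond has started to change, a single molecule stands alone, and the step that starts from it is drawn as `CCC[CH2:9][C:5](=O)[N:2]=[N+:7]=[N-:6]>>CCC[CH2:9][N:2]=[C:5]=O.[N:7]#[N:6]`. The step drawn here, read from left to right, is a Curtius rearrangement.

The reactant, `CCC[CH2:9][C:5](=O)[N:2]=[N+:7]=[N-:6]`, is pentanoyl azide. Its carbonyl carbon C5 carries three partners: a doubly bonded oxygen, the methylene carbon C9 and the nitrogen N2. N2 is the inner atom of the azide chain. It is doubly bonded to N7, which bears a formal positive charge, and N7 is doubly bonded to the terminal atom N6, which bears a formal negative charge. N2 has no hydrogen and no substituent beyond C5 and N7. C9 bears two hydrogens and stands at the head of an unbranched butyl chain. The three further carbons of that chain are unlabelled, and none of their bonds is among those that change.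

Two molecules stand at the other end of the drawn step. One is butyl isocyanate, `CCC[CH2:9][N:2]=[C:5]=O`, in which C9 is bonded to N2, N2 is doubly bonded to C5, and C5 keeps its doubly bonded oxygen. The other is molecular nitrogen, `[N:7]#[N:6]`, made of N7 and N6 joined by a triple bond. Neither product carries a formal charge.

Setting the two ends side by side gives the list of changes. C9-N2 forms as a new bond between atoms that are not directly joined in the reactant. C9-C5 breaks, and so does N2-N7. C5-N2 rises to a double bond. N7-N6 rises to a triple bond. The butyl group therefore leaves C5 and arrives on N2, the neighbouring atom, while N7 and N6 depart as a separate molecule. The oxygen on C5 stays in place at both ends, and the chain beyond C9 stays as drawn.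

Energies are electronic, at B3LYP-D3(BJ)/def2-SVP in the gas phase, counted from the minimum at the reactant end of the path; how far a bond has come means the share made of its change in Wiberg bond order between the path's two ends. 36.1 kcal/mol up to the saddle point, -45.7 kcal/mol from end to end of the path. The saddle point has C9-N2 at 2.18 Å (bond order 0.17), C9-C5 at 1.59 Å (bond order 0.78) and N2-N7 at 1.81 Å (bond order 0.46). There the three forming and breaking bonds have come 35% of their way on the mean; in its class, 165 steps computed alike, the median is 35% and eight of ten lie between 33% and 36%: this step lies at that median. These steps split at their median reaction energy, -47.7 kcal/mol: the more downhill half has its saddle points at a median of 35%, the other half at 35%: within a point of each other: in this class the two halves do not part; this step is of the less downhill half. Three classes, computed alike and ordered by their median reaction energies, each with that median and, behind it, the median of how far the bonds have come at its saddle points: this step's own class, 165 steps: -47.7 kcal/mol, 35%; 90 steps of the kind a [3,3]-sigmatropic rearrangement of an allylic imidate to an amide (the Overman type): -19.1 kcal/mol, 45%; 46 steps of the kind a 1,3-shift of a silyl group from nitrogen to oxygen: +9.2 kcal/mol, 51%. In this step's class the bonds have come within 2 points of the class's median in eight of ten or more of the steps: so much to allow for on a next step of the class. With the geometries unchanged, a better level, ωB97M-V/def2-TZVP, gives this step a barrier of 27.5 kcal/mol. For steps of this kind ωB97M-V/def2-TZVP puts the reaction energy about 8 kcal/mol lower than B3LYP-D3(BJ)/def2-SVP does, which would make it about -54 kcal/mol for this step. At ωB97M-V/def2-TZVP the median reaction energy for this step's class would be about -56 kcal/mol in place of -47.7 kcal/mol.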